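`[Pd+:1]<-1<-2(<-[P:2](C(C)C)(CC[P:6]1(C(C)C)C(C)C)C(C)C)([c:3]1ccccc1O[C@@H](C)Cn1c(=O)ccc(N3CCNCC3)n1)<-[CH2:5]=[CH2:4]2`

Begin with the organic partner: a benzene ring held on Pd1 through its carbon C3, with an ether oxygen on the ring carbon next to C3. From that oxygen a chain runs to a pyridazinone ring, which carries a piperazine ring. Here is the step you will follow: `[Pd+:1]<-1<-2(<-[P:2](C(C)C)(CC[P:6]1(C(C)C)C(C)C)C(C)C)([c:3]1ccccc1O[C@@H](C)Cn1c(=O)ccc(N3CCNCC3)n1)<-[CH2:5]=[CH2:4]2>>[Pd+:1]<-1<-2(<-[P:6](C(C)C)(CC[P:2]1(C(C)C)C(C)C)C(C)C)[CH2:5][CH2:4][c:3]12ccccc1O[C@@H](C)Cn1c(=O)ccc(N2CCNCC2)n1`. Arrows mark ligand atoms that lend electrons to the metal, and arrows from neighbouring carbons stand together for one side-on hold. What else sits on the metal? In the starting complex Pd1 bears bis(diisopropylphosphino)ethane. You also find the ethene unit C4-C5 on Pd1, held side-on. The drawing shows an insertion of an alkene into a bond between cationic palladium and an aryl carbon. As drawn, C3-C4 forms, Pd1-C4 breaks, C4-C5 drops from a double to a single bond, Pd1-C5 becomes a full single bond and Pd1-C3 loosens. Behind coordinates and energies stands OrbMol v2, which is a neural network potential. The whole bears one positive charge, with no counterion.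

The forecaster had the structures, the type of step, the method and a remark on the start, and no number. The forecaster pictured a square-planar cation gripped by a tight chelate of bulky phosphorus donors, which forced the aryl carbon and the alkene to be neighbours. With the alkene already in the coordination plane, little reorganisation seemed necessary, and crowding against the aryl ring and the isopropyl groups might strain the start, both effects pulling the barrier down. The positive charge made the alkene electrophilic, and the aryl group could migrate easily, its pi system keeping contact with palladium as it moved. The alkoxy group on the ring seemed a slight help, the distant chain and heterocycles nearly irrelevant, and the forecaster settled on a moderate barrier, below that of less crowded cases. It weighed the lost metal-aryl bond and alkene hold against a new carbon-carbon bond and a metal-alkyl bond, with the arene partly refilling the vacant site through C3, and called the step clearly downhill. For such an easy, exothermic migration the forecaster expected an early to central saddle point, with C3-C4 still long and Pd1-C3 only modestly stretched.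

What did the calculation find? C3-C4 runs from 2.65 Å before the step to 2.03 Å at the transition state and to 1.52 Å after the step. The guess for C3-C4 at the transition state, 2.02 Å, turned out 0.01 Å too short. Pd1-C3 passes from 2.07 Å before the step to 2.15 Å at the saddle. On Pd1-C3 at the saddle point the forecaster said 2.13 Å, which is 0.02 Å too short. Pd1-C4 is 2.33 Å before the step, 2.33 Å at the transition state and 2.72 Å after the step. C5-C4 passes from 1.36 Å before the step to 1.42 Å at the saddle point and to 1.52 Å after the step. At the transition state Pd1-C5 is 2.12 Å, after the step 2.06 Å. Does the aryl carbon leave the metal? C3 stays on Pd1 at the end in a looser hold, drawn as an arrow. And the chelate? Before the step Pd1-P2 is 2.37 Å, at the transition state 2.30 Å, after the step 2.24 Å. Pd1-P6 is 2.28 Å before the step, 2.32 Å in the transition state and 2.40 Å after the step. Before the step the angle P2-Pd1-P6 is 86°, at the saddle point 86°, after the step 88°. On Pd1, C3 lies opposite P2 at the start and C5 opposite P6 at the end, and no rearranged form was computed.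

Now turn to the energies. OrbMol v2 was fitted to ωB97M-V/def2-TZVPD; a small network taught at that level on like steps corrected its electronic energies. At the start the alkene already lies in the plane of the other ligands, and the cost of turning it from an upright form is not counted. Barriers are counted from the first minimum, in gas-phase electronic energy, unless said otherwise. What does the climb cost? The step has to cross an activation barrier of 8.0 kcal/mol in electronic energy. The barrier belongs to a single starting conformer. On the barrier in electronic energy the forecaster named 14.0 kcal/mol, which is 6.0 kcal/mol too high. The step ends 15.0 kcal/mol below its start in electronic energy. For the end minus the start in electronic energy the guess stood at -17.0 kcal/mol, 2.0 kcal/mol too low. That leaves a barrier of 23.0 kcal/mol in electronic energy for the way back. The correction enters the electronic energy only, and the thermal terms are the potential's own. On that footing you get a barrier of 8.9 kcal/mol in free energy (298 K, one atmosphere, low modes treated after Grimme). The free energy of the step at 298 K comes to -13.3 kcal/mol.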